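Student: In `C=C/[CH:6]=[C:2](/[CH:9]=C)[NH2:1]>>C=C[CH:6]([CH:9]=C)[C-:2]=[NH2+:1]`, where along the path does the vinyl group change its partner, and how high is the climb?

Tutor: Let us begin with what is drawn. The reactant `C=C/[CH:6]=[C:2](\[NH2:1])[CH:9]=C` has an amino group, N1, on C2. C2 also carries a vinyl group through C9, and it is doubly bonded to C6, which bears a hydrogen and a second vinyl group. In the product `C=C[CH:6]([C-:2]=[NH2+:1])[CH:9]=C`, C6 holds both vinyl groups, while C2 keeps only two neighbours, C6 and N1, and is drawn with a negative formal charge next to a positively charged nitrogen. Reading one drawing against the other, C6-C9 forms and C2-C9 breaks. C2-C6 drops to a single bond, and C2-N1 rises to a double bond. At the transition state C2, C6 and C9 make a three-membered ring, and the nitrogen bond lies outside it.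

What would one say from the structures alone? A forecaster reasoned that the product, with its two-coordinate carbon, should cost a great deal of energy compared with the conjugated reactant. It reasoned that the transition state would therefore be late. The forecaster thought that the vinyl group would have to loosen from C2 before it could swing over to C6, so that C2-C9 would change before C6-C9. It expected no intermediate and no hidden second event, so the path should run in one stage. For the height, the forecaster reasoned from the reverse direction: the shift back in the product should have a barrier of its own, and the forward barrier would be that plus the cost of the product.

Now to the calculation. Two conventions are needed: unless something else is named, an energy here is an electronic energy at B3LYP-D3(BJ)/def2-SVP in the gas phase, and a barrier is counted from the minimum at the reactant end of the path, and the bond orders are of Wiberg's kind, in the IAO basis and the charges are IAO charges.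

Walk from the reactant end and watch the two bonds to C9. On the way up, at 27% of the stretch of the path in which the bonds change the electronic energy at B3LYP-D3(BJ)/def2-SVP in the gas phase is 65.5 kcal/mol above the minimum at the reactant end of the path, with C6-C9 at 1.94 Å (bond order 0.28), C2-C9 at 1.56 Å (0.91). Next, look for the top of the path: the transition state lies at 49% of the stretch of the path in which the bonds change. The climb to it comes out as a barrier of 74.2 kcal/mol in electronic energy above the minimum at the reactant end of the path at B3LYP-D3(BJ)/def2-SVP in the gas phase. With the second functional on the same geometries the calculation gives a barrier of 73.2 kcal/mol in electronic energy above the minimum at the reactant end of the path at ωB97M-V/def2-TZVP//B3LYP-D3(BJ)/def2-SVP in the gas phase. Regarding the height, the blind forecast of 65.0 kcal/mol for the barrier in electronic energy above the minimum at the reactant end of the path at B3LYP-D3(BJ)/def2-SVP in the gas phase was 9.2 kcal/mol too low.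

On where the saddle point sits, the blind forecast that the transition state would be late does not hold: judged by how far the bond changes have come, the transition state is central.

Then comes your question about the two bonds to C9. C6-C9 reaches half of its change at 41% of the stretch of the path in which the bonds change, and C2-C9 reaches half of its change at 56% of that stretch. As for the sequence, the blind forecast that C2-C9 would change before C6-C9 along the path has the numbers leaning against it: they put C6-C9 ahead, though not by enough on every measure for a firm call.

Now follow C9 to the product end and look at the same two distances again: at 99% of the stretch of the path in which the bonds change the electronic energy at B3LYP-D3(BJ)/def2-SVP in the gas phase is 52.7 kcal/mol above the minimum at the reactant end of the path, with C6-C9 at 1.53 Å (bond order 0.95), C2-C9 at 2.20 Å (0.08).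

Finally, the number of events along the way: the blind forecast that the path would run in one stage holds: the path has a single stage.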